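Let us put the step on the board: `COc1cc(OC)c2[C@@H](CCCC)[C:8](C(Oc2c1)=O)=[CH2:7].C[C:4](C)C>>C1(Oc2cc(cc(OC)c2[C@H]([C:8]1[CH2:7][C:4](C)(C)C)CCCC)OC)=O`. One bond has to be made, C7-C4, and none has to break; C7-C8 drops to a single bond. In kind, the step is an attack of a carbon radical on the unsubstituted end of an alkene that bears a carbonyl group.

Now let us read the partners. The substrate has a six-membered ring that holds an ester group and shares an edge with a benzene ring bearing two methoxy groups. C7 is the methylene carbon, and it is bonded only to C8 among the heavy atoms. C8 carries the ring carbonyl carbon on one side and, on the other, the ring carbon with the butyl chain. C4, the radical centre of the tert-butyl radical, bears three methyl groups. In the product, C4 is bonded to four carbons, and C8 is the radical centre.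

What do we want to know? How far apart are C7 and C4 at the transition state, and how much has C7-C8 stretched there? The transition state has C7-C4 at 2.36 Å in the transition state and C7-C8 at 1.35 Å in the transition structure. Beside that picture we place C7-C8 at 1.33 Å at the reactant end of the path. On the other side of the step we find a C7-C8 separation of 1.48 Å in the path's last minimum and C7-C4 at 1.56 Å at the path's end.

How high is the climb, and where does the step finish? For the energies, the measure is gas-phase free energy (low modes treated after Grimme, at 298 K and 1 atm), from the complex of the two partners. Both geometries and energies were taken from the neural network potential OrbMol v2. The calculation shows a barrier of 4.0 kcal/mol. For the step as a whole, we have a reaction energy that comes to -21.9 kcal/mol from the first minimum to the last. The start is one located arrangement of the partners, in one conformer, which need not be the lowest. The potential stands in for ωB97M-V with def2-TZVPD.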